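Let us start with what we can read off the board. The nitrone `CC/[CH:8]=[N+:2](/C)[O-:6]` has an ethyl group on C8 and a methyl group on N2, and its oxygen is O6. Our first alkene, `CO/[CH:9]=[CH:3]/C`, has a methoxy group on C9 and a methyl group on C3. Our second alkene, `CC/[CH:9]=[CH:3]/C`, has an ethyl group on C9 and the same methyl group on C3. Two bonds must form, C8-C9 and O6-C3, and the five-membered ring of `CC[C@@H:8]1[C@@H:9](OC)[C@H:3](C)[O:6][N:2]1C` closes. So the one change we have made sits directly on C9, an atom that gains a bond.

From the structures one would expect the methoxy group to raise the occupied orbital of the alkene much more strongly than an alkyl group. The forecaster reasoned that it would also push electron density onto C3. The forecaster pictured C8 attaching at the methoxy-bearing carbon, and that mismatch should erode the electronic advantage without erasing it. It thought the methoxy group would take up less room at the forming bond than an ethyl group. The forecaster concluded that the methoxy member would have the lower barrier by a small margin.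

Now we need energies, and here the level is ωB97M-V/def2-TZVP//B3LYP-D3(BJ)/def2-SVP in the gas phase, energies are told in electronic energy and a barrier is measured from the separated molecules, save where something else is named. The blind forecast that the methoxy member would have the lower barrier does not hold: the barrier in electronic energy above the separated molecules at ωB97M-V/def2-TZVP//B3LYP-D3(BJ)/def2-SVP in the gas phase for the ethyl member, 15.9 kcal/mol, is lower than that for the methoxy member, 18.5 kcal/mol. As for the size of the gap, the blind forecast of 1.5 kcal/mol for the gap by which the methoxy member would lie below the other, both barriers taken in electronic energy above the separated molecules at ωB97M-V/def2-TZVP//B3LYP-D3(BJ)/def2-SVP in the gas phase, came out 4.1 kcal/mol too large. Going from one member to the other, the barrier in electronic energy above the separated molecules at ωB97M-V/def2-TZVP//B3LYP-D3(BJ)/def2-SVP in the gas phase of the ethyl member lies 2.6 kcal/mol below that of the methoxy member.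

Let us look at each saddle point in turn. In each member the reacting atoms form a ring of five atoms, on the exo path. Endo and exo go by the alkene's methyl group here, and not by the group that is varied. The varied group stands on C9. The next bond for us to ask about is C8-C9, and we keep O6-C3 beside it. The optimised structures have C8-C9 at 2.16 Å and O6-C3 at 2.11 Å at the transition state of the methoxy member, beside C8-C9 at 2.16 Å and O6-C3 at 2.15 Å at the transition state of the ethyl member.

We also want to know how far these bonds have come, and by bond order is meant the Wiberg bond order in the IAO basis, at B3LYP-D3(BJ)/def2-SVP. On that question, the two members are about the same in the C8-C9 distance, the share of its change in bond order that C8-C9 has made and the share of its change in bond order that O6-C3 has made, all at the transition state. Then we take O6-C3 on its own: O6-C3 at the transition state of the methoxy member, 2.11 Å, is shorter than that bond at the transition state of the ethyl member, 2.15 Å. As for the place of the saddle point along the path, the transition state is early in both members.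

Let us walk on to the end of the step, where the ring stands closed. There, the reaction energy in electronic energy between the separate, relaxed molecules of the two sides at ωB97M-V/def2-TZVP//B3LYP-D3(BJ)/def2-SVP in the gas phase for the methoxy member, -31.4 kcal/mol, is higher than that for the ethyl member, -33.7 kcal/mol. Back at the barriers, we write one further pair on the board: the barrier in electronic energy above the separated molecules at B3LYP-D3(BJ)/def2-SVP in the gas phase for the ethyl member, 10.5 kcal/mol, is lower than that for the methoxy member, 12.8 kcal/mol.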